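How high is the barrier for this step? I turn to the drawing before anything else. `[Pd+:2](<-[OH:1][B-:6]1(OCCO1)[c:4]1ccc(F)cc1)([c:5]1c(-c2cccc(c2)[N+]([O-])=O)c(C(c2ccccc2)=O)c(s1)N)<-[P:3](C)(C)C>>[Pd:2](<-[P:3](C)(C)C)([c:4]1ccc(F)cc1)([c:5]1sc(c(c1-c1cc(ccc1)[N+](=O)[O-])C(=O)c1ccccc1)N)<-[OH:1][B:6]1OCCO1` Behind both geometries and energies stands OrbMol v2 (a neural network potential). I begin at the metal. Pd2 holds a thiophene ring through C5, the ring carbon beside sulfur. That ring carries a nitrophenyl group on the next carbon, then a benzoyl group, then an amino group on the carbon at the far side of sulfur. Pd2 also holds O1, a hydroxyl oxygen that gives both electrons along its arrow. The phosphine is trimethylphosphine, bound through P3. Now I look at boron. B6 sits in a five-membered ring with two oxygens and an ethylene bridge. It also holds O1 and a fluorophenyl ring through C4, with fluorine para to C4. O1 links the metal and boron. At the start C4 is bound to B6 and already reaches the fourth site on Pd2. As drawn, the step is a transmetalation from boron to palladium. Pd2-C4 forms and C4-B6 breaks. The fluorophenyl ring is the group on the move, and O1 stays on both Pd2 and B6 in the end drawing.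

The drawing leaves questions open. How far has C4 reached toward Pd2 at the transition state? How much of C4-B6 is gone by then? How do the groups arrange around Pd2? Does the thiophene carbon on Pd2 feel the change? How does the O1 link respond? How does boron reshape as it goes to three neighbours? Is the end form downhill? Only this step of the coupling was computed, starting from the bound boronate. I take the shape first. The potential mimics ωB97M-V in def2-TZVPD. In the form it leaves Pd2-C4 is 2.37 Å, at the saddle point 2.15 Å, in the form it reaches 2.04 Å. C4-B6 is 1.65 Å in the form it leaves and 1.99 Å in the transition structure. Around Pd2, C4 faces P3 and O1 faces C5 at the saddle. Pd2-C5 measures 1.97 Å in the transition structure, against 1.98 Å in the form it leaves and 1.97 Å in the form it reaches. In the form it leaves Pd2-O1 is 2.11 Å, at the saddle point 2.14 Å. B6-O1 is 1.57 Å in the form it leaves, 1.47 Å at the saddle point and 1.39 Å in the form it reaches. The sum of the three oxygen-boron-oxygen angles at B6 reads 342° in the transition structure, against 325° in the form it leaves and 360° in the form it reaches.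

Now I turn to the energies. Gas-phase electronic energy is meant, measured from the starting form. The answer is a climb of 10.1 kcal/mol to the saddle point. The path began from one starting conformer. The second minimum sits 3.4 kcal/mol below the first. That leaves 13.5 kcal/mol for the reverse step.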